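`c1([s:7][c:2](c(C)n1)[C:6](=[O:3])[N:4]([c:5]1c(cc(C)c[c:1]1C)C)[CH3:8])NC(=O)OC(C)(C)C`

Start with the rings: a benzene ring with methyl groups at both ortho positions and at the para position, and a thiazole ring with a methyl group on the carbon beside C2 and a tert-butyl carbamate on the carbon between its ring nitrogen and S7. An amide joins them: C5 of the benzene ring is bonded to N4, C2 of the thiazole is bonded to the carbonyl carbon C6, and N4 also carries the methyl group C8. Here is the drawing: `c1([s:7][c:2](c(C)n1)[C:6](=[O:3])[N:4]([c:5]1c(cc(C)c[c:1]1C)C)[CH3:8])NC(=O)OC(C)(C)C` The moving part is C6-N4, the bond between the carbonyl carbon and the amide nitrogen. No bond forms or breaks: this is a turn around the bond from carbon to nitrogen in an N-aryl amide.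

The forecaster saw C6-N4 as the partial double bond of a tertiary amide and took the barrier to come mostly from losing the donation of the nitrogen lone pair into the carbonyl. That donation looked already weakened, as the electron-rich thiazole competed for the carbonyl, while the aryl ring, held about square to the amide plane by its ortho methyls, only withdrew a little through the sigma framework and crowded the nitrogen. With nothing polar around the molecule in the gas phase to support the more polar planar amide, the forecaster judged the barrier modest for an amide, yet still substantial. For the minima, the thinking was that N-methyl anilides tend to keep the small methyl beside oxygen, whereas an aryl ring on the oxygen side set the carbonyl lone pairs against its pi cloud and pushed C8 toward the methyl and sulfur of the thiazole, which made the start the less favoured form and the end the lower one. A start sitting higher then trimmed the barrier counted from it. At the saddle point the forecaster pictured a pyramidal nitrogen with its lone pair orthogonal to the carbonyl, and C6-N4 stretched to almost a single bond.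

Both geometries and energies stem from OrbMol v2, a neural network potential. First the geometry, followed along the path. The side of O3 is held by C5 at the outset and by C8 at the finish. At the top the torsion angle O3-C6-N4-C8 comes to 57°; it is about 165° at the outset and about 0° at the finish. At the outset the dihedral angle O3-C6-N4-C5 is about -10°, at the top -77°, at the finish about -170°. At the top both groups on N4 lean toward O3, one on each face of the carbonyl plane. Now the axis itself. At the top C6-N4 measures 1.45 Å; it is 1.37 Å at the outset and 1.37 Å at the finish. The guess of 1.44 Å for the axis at the saddle point lay 0.01 Å too short. Around the nitrogen and the carbonyl, the numbers read like this. At the top the angle sum at N4 comes to about 345°; it is 360° at the outset and 359° at the finish. At the outset C6-O3 is 1.22 Å, at the top 1.21 Å, at the finish 1.22 Å. Then the rings. A turn about C5-N4 comes with the motion. The tilt about C5-N4, counted from flat, is about 85° at the outset, about 60° at the top and about 85° at the finish. A turn about C6-C2 comes with the motion. The tilt about C6-C2, counted from flat, is about 45° at the outset, about 20° at the top and about 15° at the finish. The potential was built to copy ωB97M-V/def2-TZVPD. On to the energies. Values are gas-phase electronic energy, measured from the first minimum. The path crests at a saddle point 15.2 kcal/mol above the start. One starting conformer underlies the barrier. For the barrier the guess stood at 14.0 kcal/mol, 1.2 kcal/mol too low. Seen from the finish, the same top gives a barrier of 20.1 kcal/mol for the way back. The second minimum sits 4.9 kcal/mol below the first. The guess for end minus start, -2.0 kcal/mol, was 2.9 kcal/mol too high. Just one of the two paths over the top was followed.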